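You start where the forecaster started. It could see the drawing, the bonds that change, the level, the medium and what was asked, and it could see nothing that came from the calculation. The reaction as drawn is `O=[c:8]1[o:9][c:4](-c2ccc(-c3ccccc3F)o2)[n:2][s:6]1>>O=[C:8]=[O:9].Fc1ccccc1-c1ccc([C:4]#[N+:2][S-:6])o1`. The step drawn here, read from left to right, is a loss of carbon dioxide from a 1,3,4-oxathiazol-2-one to a nitrile sulfide.

What can you read off the drawing? The ring has five atoms: C8, O9, C4, N2 and S6, closed by the bond from S6 back to C8. C8 carries an oxygen outside the ring. C4 carries a furan ring, and that furan bears a phenyl ring with a fluorine beside its point of attachment. Two bonds break, C4-O9 and S6-C8. C8 leaves with its two oxygens as carbon dioxide. C4, N2 and S6 remain as a chain on the furan, drawn with a triple bond between C4 and N2, a positive charge on N2 and a negative charge on S6.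

What did the forecaster make of this? It reasoned that the main cost of the climb would be the ring bonding lost before the carbon dioxide and the dipole have formed. Now the two breaking bonds. The forecaster reasoned that the carbon-oxygen bond in the ring would be relatively strong and reluctant to stretch. It thought that the long, soft sulfur-carbon bond should give way far more readily. To the forecaster, the sulfur-carbon bond would be stretched far more at the transition state. The forecaster concluded that the transition state would be central.

Now to the calculation, with one convention to settle: what follows is electronic energy at M06-2X/def2-TZVP on geometries from B3LYP-D3(BJ)/def2-SVP in the gas phase wherever nothing else is named, with each barrier counted from the reactant at its lowest located minimum. How far apart do the two sides of the drawing lie? For the overall step the calculation has a reaction energy in electronic energy between the separate, relaxed molecules of the two sides at M06-2X/def2-TZVP//B3LYP-D3(BJ)/def2-SVP in the gas phase that comes to 17.2 kcal/mol. And how high is the climb? For the climb itself, the calculation finds a barrier in electronic energy above the reactant at its lowest located minimum at M06-2X/def2-TZVP//B3LYP-D3(BJ)/def2-SVP in the gas phase that comes to 42.4 kcal/mol. The blind forecast of 32.0 kcal/mol for the barrier in electronic energy above the reactant at its lowest located minimum at M06-2X/def2-TZVP//B3LYP-D3(BJ)/def2-SVP in the gas phase lies 10.4 kcal/mol under the calculated value.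

What does the top of that climb look like? The path runs in one stage, and the optimised structure at its top has a single imaginary frequency of 439i cm-1. Take the carbon-oxygen bond in the ring. The path runs from a C4-O9 distance of 1.37 Å at the reactant end of the path to a C4-O9 distance of 2.03 Å at the transition state. The forecast of 1.95 Å for C4-O9 is 0.08 Å shorter than the calculated value and counts as a hit. On the sulfur side you find an S6-C8 distance of 1.79 Å at the reactant end of the path and then an S6-C8 distance of 2.21 Å at the transition state. The forecast of 2.35 Å for S6-C8 is 0.14 Å longer than the calculated value and counts as a hit. But the guess that the sulfur-carbon bond would be stretched far more does not hold: C4-O9 has lengthened more than S6-C8.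

Bond orders and charges come next: charges are IAO charges and bond orders are Wiberg bond orders in the IAO basis, at B3LYP-D3(BJ)/def2-SVP. For the two breaking bonds the calculation has C4-O9 with a bond order of 0.28 at the transition state and S6-C8 with a bond order of 0.51. The two bonds that remain show C4-N2 with a bond order of 2.19 and C8-O9 with a bond order of 1.55. What about the atoms? The sulfur atom carries a charge of 0.35 e on S6 at the reactant end of the path and then a charge of 0.10 e on S6 at the transition state. The carbon that leaves shows a charge of 0.37 e on C8 at the reactant end of the path and then a charge of 0.52 e on C8 at the transition state.

Now watch the motion at the saddle point: of the stretching of the two breaking bonds in the imaginary mode, C4-O9 makes up 60%, and of the stretching of the two breaking bonds in the imaginary mode, S6-C8 makes up 40%. How far has each bond come? C4-O9 stands at 73% of its change in bond order at the transition state, and S6-C8 stands at 51% of its change in bond order. The two breaking bonds have made 62% of their change in bond order on average. The blind forecast that the transition state would be central does not hold: the transition state is late.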